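`C[C:1]1=[C:4](C2CCCC2)[CH2:3][C:8](=O)[O:9][CH2:2]1`

A methyl group sits on C1 and a cyclopentyl group on C4 in the reaction `C[C:1]1=[C:4](C2CCCC2)[CH2:3][C:8](=O)[O:9][CH2:2]1>>C[C:1]([C:4](C1CCCC1)=[CH2:3])=[CH2:2].O=[C:8]=[O:9]`. C1 and C4 are joined by the double bond of the ring. Each of them has a methylene carbon as its neighbour in the ring: C2 on C1, C3 on C4.

The step drawn here, read from left to right, is a retro-hetero-Diels-Alder loss of carbon dioxide from a 3,6-dihydro-2-pyranone to a diene.

What does the ring of the starting molecule contain? The ring of `C[C:1]1=[C:4](C2CCCC2)[CH2:3][C:8](=O)[O:9][CH2:2]1` has six atoms, five of them carbon and one oxygen. C8 is the carbonyl carbon of a cyclic ester. It bears a doubly bonded oxygen outside the ring and has two ring neighbours, C3 and O9. O9 is the ring oxygen and links C8 to C2, which closes the ring through C1.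

Which bonds are lost? Two single bonds of the ring break: C3-C8 breaks, and C2-O9 breaks. These two bonds lie on either side of the O9-C8 bond, and the six ring atoms are divided into a chain of four carbons and a unit of C8 and O9.

What happens to the bonds that remain between the reacting atoms? C3-C4 rises to a double bond. C1-C2 rises to a double bond as well. C4-C1 drops to a single bond, and O9-C8 rises to a double bond.

What is new in the products? `[CH2:2]=[C:1](C)[C:4](=[CH2:3])C1CCCC1` is an open chain with two double bonds, each ending in a methylene carbon, C2 or C3, and joined through the single bond between C1 and C4. C1 still bears its methyl group and C4 its cyclopentyl group. `O=[C:8]=[O:9]` holds C8 between O9 and the carbonyl oxygen.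

Electronic energies in the gas phase, barriers from the reactant at its lowest located minimum; both levels on geometries from B3LYP-D3(BJ)/def2-SVP.

At B3LYP-D3(BJ)/def2-SVP this step's barrier is 38.2 kcal/mol, at ωB97M-V/def2-TZVP 44.0 kcal/mol: a move by +5.8 kcal/mol. Of its class 476 steps are computed alike: for them that move has a median of +5.8 kcal/mol, and eight of ten lie between +4.9 kcal/mol and +7.3 kcal/mol: this step lies inside that span. Add the class's median to a barrier at B3LYP-D3(BJ)/def2-SVP: in eight of ten or more of these steps the sum lay within 1.5 kcal/mol of the barrier at ωB97M-V/def2-TZVP; on a next step of the class allow for as much. For this step too the sum came within the allowance: 44.0 kcal/mol, 0.0 kcal/mol from its barrier at ωB97M-V/def2-TZVP.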